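Start with the groups on the reacting atoms, as you see them in `C[C:4]([CH3:7])=[CH:3]/[C:1](C)=[N:5]/c1cccnc1>>C[C:4](=[CH2:7])/[CH:3]=[C:1](/C)[NH:5]c1cccnc1`. What sits where? The reactant is an imine with a carbon-carbon double bond, C4-C3, attached at C1. C4 carries two methyl groups, and C7 is the carbon of one of them, with H7 among its three hydrogens. C3 bears one hydrogen, and C1 bears a methyl group of its own. N5, the imine nitrogen, carries a pyridine ring, attached through a ring carbon that is beta to the ring nitrogen. The step drawn here, read from left to right, is a [1,5] sigmatropic shift of hydrogen from a methyl group, cis to the imine carbon and facing the lone pair of nitrogen, to the nitrogen of a 1-azadiene, giving a dienamine.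

Which bonds change? H7-C7 breaks and H7-N5 forms. What is new in the dienamine? C7-C4 rises to a double bond, and C7 is now a methylene end. C3-C1 rises to a double bond as well. C4-C3 drops to a single bond, and C1-N5 drops to a single bond. N5 now bears the former H7 beside its pyridine ring.

Gas phase, electronic energies, barriers from the reactant at its lowest located minimum; the geometries come from B3LYP-D3(BJ)/def2-SVP. -0.5 kcal/mol: by so much this step's barrier moves from B3LYP/def2-SVP, 25.6 kcal/mol, to B3LYP-D3(BJ)/def2-SVP, 25.1 kcal/mol. The median move among 193 steps of its class computed alike is -0.7 kcal/mol; the middle eight tenths reach from -1.4 kcal/mol to -0.4 kcal/mol: this step lies inside that span. For a next step computed alike expect the barrier at B3LYP-D3(BJ)/def2-SVP within 0.7 kcal/mol of its barrier at B3LYP/def2-SVP plus the class's median: it held in eight of ten or more of these steps. With nothing added this step's barriers at B3LYP/def2-SVP and at B3LYP-D3(BJ)/def2-SVP lie 0.5 kcal/mol apart; after the median is added the sum, 24.9 kcal/mol, stands 0.2 kcal/mol away, within the allowance. The 193 steps counted include this step.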